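In the step drawn here, which atoms are joined, which bonds change, and what barrier does the calculation give?

On the reacting atoms of `CC(=O)[N-:2][N+:1](C)=[CH2:9].CS(=O)(=O)/[CH:8]=[CH:4]/C>>CC(=O)[N:2]1[N:1](C)[CH2:9][C@H:4](C)[C@H:8]1S(C)(=O)=O` sit an acetyl group on N2, a methyl group on N1, a methylsulfonyl group on C8 and a methyl group on C4, while C9 bears two hydrogens. The step drawn here, read from left to right, is a 1,3-dipolar cycloaddition of an azomethine imine to an alkene.

The azomethine imine `CC(=O)[N-:2][N+:1](C)=[CH2:9]` is an open chain with C9, N1 and N2 as its reacting atoms: C9 is a methylene end double-bonded to N1, N1 carries the formal positive charge, and N2, singly bonded to N1, carries the formal negative charge. The molecule as a whole is neutral. The alkene `CS(=O)(=O)/[CH:8]=[CH:4]/C` is a methyl sulfone with a carbon-carbon double bond between C4 and C8, drawn trans. The sulfur stands directly on C8 and carries two oxygens and a methyl group of its own, and each of C4 and C8 bears one hydrogen. Neither molecule holds a ring.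

Two bonds form: C9-C4 joins the methylene end to the alkene carbon bearing the methyl group, and N2-C8 joins the nitrogen bearing the acetyl group to the alkene carbon bearing the sulfur. C9-N1 drops to a single bond, and C4-C8 drops to a single bond. The nitrogen-nitrogen bond is drawn single on both sides.

The product `CC(=O)[N:2]1[C@H:8](S(C)(=O)=O)[C@@H:4](C)[CH2:9][N:1]1C` holds a new five-membered ring of N2, N1, C9, C4 and C8, with both formal charges gone, and C4 and C8 are new stereocentres.

Counted from the complex of the two partners: electronic energies, gas phase, geometries from B3LYP-D3(BJ)/def2-SVP throughout. Counted from the separated molecules this step's barrier at B3LYP-D3(BJ)/def2-SVP is negative, -0.4 kcal/mol: the two first bind to a complex 9.2 kcal/mol below them, and the saddle point still lies below where they started; so the barriers here count from that complex. One caution: in a basis of this size each partner borrows the other's basis functions once the two are close, which lowers the complex and the transition state by a few kcal/mol against the separated molecules (basis-set superposition). This step's barrier reads 8.8 kcal/mol at B3LYP-D3(BJ)/def2-SVP and 12.3 kcal/mol at B3LYP-D3(BJ)/def2-TZVP, a move by +3.5 kcal/mol. Its class, 133 steps computed alike, has a median of +2.3 kcal/mol for that change, with eight of ten from +1.6 kcal/mol to +2.9 kcal/mol: this step lies over the upper end of that span. For a next step of this class computed alike: add the class's median to the barrier at B3LYP-D3(BJ)/def2-SVP and allow for 0.7 kcal/mol: in eight of ten or more of these steps the sum lay that near the barrier at B3LYP-D3(BJ)/def2-TZVP. On this step itself 8.8 kcal/mol with the median added gives 11.1 kcal/mol, 1.2 kcal/mol from the 12.3 kcal/mol at B3LYP-D3(BJ)/def2-TZVP: outside that allowance; taken as it is, the barrier at B3LYP-D3(BJ)/def2-SVP misses that at B3LYP-D3(BJ)/def2-TZVP by 3.5 kcal/mol; this step is one of the 133 steps counted.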